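Reading the groups at the reacting atoms off the drawing: `CC(C)(F)[C:8]#[CH:4].C1CO[BH:2]O1>>CC(C)(F)/[CH:8]=[CH:4]/[B:2]1OCCO1`. As drawn, from left to right, this step is a hydroboration of an alkyne by a free monomeric borane, boron and hydrogen adding to one side over four centres. The first molecule, `[CH:4]#[C:8]C(C)(C)F`, is a terminal alkyne. C4 is the end carbon and carries one hydrogen of its own. C8 is the inner alkyne carbon, and its substituent is a saturated carbon bearing one fluorine and two methyl groups. The other molecule, `[BH:2]1OCCO1`, is a five-membered ring of one boron, two oxygens and two methylene carbons. B2 sits between the two ring oxygens and carries H2, its one substituent outside the ring. Two bonds form, C4-B2 and C8-H2, and one breaks, B2-H2. The C4-C8 bond is triple in the alkyne and double in the product. In the product, C4 bears the boron ring and its own hydrogen, while C8 bears the former H2 and the fluorine-bearing carbon, with the boron ring and that carbon on opposite sides of the double bond as drawn. Both barriers are electronic energies in the gas phase, counted from the separated molecules, on geometries from B3LYP-D3(BJ)/def2-SVP. The barrier of this step: 31.5 kcal/mol at B3LYP-D3(BJ)/def2-SVP; 36.5 kcal/mol at B3LYP-D3(BJ)/def2-TZVP; the move, +5.0 kcal/mol. Computed alike, 126 steps of its class show a median move of +4.9 kcal/mol; eight of ten are found in the span from +3.5 kcal/mol to +6.2 kcal/mol: this step lies inside that span. With the median of the class added, the barrier at B3LYP-D3(BJ)/def2-SVP met the one at B3LYP-D3(BJ)/def2-TZVP within 1.4 kcal/mol in eight of ten or more of the counted steps; the same sum and allowance serve for a next step computed alike. With no median added, this step's two barriers, 31.5 kcal/mol and 36.5 kcal/mol, are 5.0 kcal/mol apart; adding the median gives 36.4 kcal/mol and leaves 0.1 kcal/mol: within the allowance. The 126 steps counted do not include this step.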